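`C/[N:9]=[CH:4]/[CH:2]=[C:3](/c1ccoc1)[O:7][SiH:6](C)C>>C[N:9](/[CH:4]=[CH:2]\[C:3](c1ccoc1)=[O:7])[SiH:6](C)C`

`C/[N:9]=[CH:4]/[CH:2]=[C:3](/c1ccco1)[O:7][SiH:6](C)C>>C[N:9](/[CH:4]=[CH:2]\[C:3](c1ccco1)=[O:7])[SiH:6](C)C`

The pair shown is made of two reactions of a single class: each time, from left to right as drawn, a 1,5-shift of a silyl group from oxygen to nitrogen.

The 3-furyl member and the 2-furyl member are built on the same chain of four atoms, N9, C4, C2 and C3, with a methyl group on N9 and the same dimethylsilyl group, centred on Si6. On the left-hand side of each stands a silyl enol ether joined to an imine: Si6 is bonded to O7, O7 to C3, C3 is double-bonded to C2, and C4 is double-bonded to N9. On the right-hand side of each stands a ketone at C3, with the silyl group on N9. N9-Si6 forms and O7-Si6 breaks. N9-C4 drops to a single bond, C2-C3 drops to a single bond, and C3-O7 rises to a double bond. The carbon-carbon double bond of the right-hand side lies between C4 and C2.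

The one group changed is the furan ring, a five-membered ring with one oxygen. On both sides it stands directly on C3, an atom whose bonds change. In the 2-furyl member the ring carbon bonded to C3 is also bonded to the ring oxygen. In the 3-furyl member one ring carbon stands between that carbon and the ring oxygen.

One definition serves both members: right-hand side less left-hand side, taken between the reactant and the product, each at its lowest located minimum; the reaction energies compared come from the single level B3LYP-D3(BJ)/def2-SVP, for the gas phase; lower means further towards the negative; at 1.0 kcal/mol or less apart, two reaction energies are too close to call; neither kind of energy has structures of its own: structures and harmonic frequencies are those of B3LYP-D3(BJ)/def2-SVP; free energy is meant at 298.15 K, with each molecule as an ideal gas at 1 atm. The 3-furyl member has a reaction energy of -1.3 kcal/mol in electronic energy, the 2-furyl member one of 0.7 kcal/mol: the 3-furyl member is lower in reaction energy by 2.0 kcal/mol. The 3-furyl member's reaction energy in free energy amounts to -1.1 kcal/mol, the 2-furyl member's to 0.9 kcal/mol; the difference comes to 2.0 kcal/mol, and the lower value belongs to the 3-furyl member. Run the 2-furyl member's reaction forwards and the 3-furyl member's backwards, on paper: the energy of that exchange is the 2-furyl member's reaction energy less the 3-furyl member's. On going from electronic energy to free energy the reaction energy of the 3-furyl member shifts by +0.2 kcal/mol, the one of the 2-furyl member by +0.2 kcal/mol; the difference is +2.0 kcal/mol both times: unchanged to the tenth. Within the class (32 counted pairs from 35 reactions), one reaction energy shifts by 1.3 kcal/mol and a pair's difference by 0.2 kcal/mol (median sizes); in eight pairs out of ten the difference changes by 0.6 kcal/mol at most; a lower member can be named in electronic energy in 20 pairs: in free energy the same member is lower in 17, the other in none, and the call is too close in 3; the pairs counted for the class include this pair. For one more pair from the class, the difference in electronic energy is kept as the estimate in free energy, with 0.6 kcal/mol either way covering eight cases out of ten; of the 20 ranked pairs the ranking survives in 17; for a single reaction energy the median shift is 1.3 kcal/mol: at least twice a difference's 0.2 kcal/mol; the 0.6 kcal/mol reflects how the differences scatter, not how accurate the harmonic treatment is. The rule holds exactly here: the difference is the same to the tenth at both settings; the 3-furyl member stays the lower member, in electronic energy and in free energy.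

How often such an estimate holds was counted on some computed cases of the class; for further cases it may hold less often.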